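The forecaster thought of one atom on seeing `n1n(Cc2c(F)cc(cc2)Br)c2c(c1)[c:8]([Cl:4])nc(n2)N.c1cn[n-:1]c1>>n1cc2c(n1Cc1c(F)cc(cc1)Br)nc(N)n[c:8]2-[n:1]1nccc1.[Cl-:4]`: the chlorine-bearing carbon C8. The step is an attack by an anion on an aromatic carbon that carries a halogen. As drawn, C8 belongs to the six-membered ring of a fused bicycle. That ring holds two nitrogens and also bears the amino group. A benzyl group with bromine and fluorine on its benzene ring stands on a nitrogen of the five-membered ring. The pyrazolide carries its formal negative charge on N1. Between the two sides of the drawing, C8-N1 forms and C8-Cl4 breaks.

The forecaster reasoned that the two nearby ring nitrogens could carry the incoming negative charge. The amino group was thought to weaken that effect by donating electron density. The pyrazolide should be only a moderate nucleophile because of its delocalized charge, and chloride should be a good leaving group. The forecaster pictured a transition state with both bonds partial. It reasoned that the attraction between the two partners would be partly given up as the anion approached the ring. It judged that disturbing the aromatic ring would add to the cost. It concluded that charge spread over the ring at the transition state would limit that cost. For the geometry, the forecaster argued that the nucleophile would have to push in well before chloride departs. C8-N1 should therefore be substantially formed at the saddle point, short of its final length, and C8-Cl4 should be clearly stretched.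

The structures and energies were computed with the neural network potential OrbMol v2. Throughout, barriers start from the complex of both partners, as gas-phase electronic energy, if nothing else is said.

Now the height of the step. The computation shows a barrier of 6.2 kcal/mol. The blind guess of 13.0 kcal/mol for the barrier lies 6.8 kcal/mol over the calculated value. The step as a whole carries a -38.0 kcal/mol reaction energy, from one end of the path to the other, the products lying together as one complex. The path was followed from one initial conformer.

Charges and Wiberg bond orders stem from GFN2-xTB. Next comes the incoming nitrogen. The optimised saddle point has C8-N1 of length 2.06 Å at the transition state. The guess of 1.90 Å for C8-N1 is 0.16 Å shorter than the calculated value. That same structure carries C8-N1 with a bond order of 0.34. The product has C8-N1 of length 1.40 Å at the product end of the path.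

On the chlorine side, the saddle point carries C8-Cl4 with a bond order of 0.91 at the saddle. The reactant has C8-Cl4 at 1.73 Å at the start of the path, and the computed saddle point has C8-Cl4 of length 1.77 Å at the saddle. The guess of 2.05 Å for C8-Cl4 is 0.28 Å longer than the calculated value. The potential imitates ωB97M-V/def2-TZVPD. The energy of the saddle point was lowered by three tenths of a kcal/mol, to agree with DFT on steps of this kind.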